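How high is the barrier for this step? I turn to the drawing. `[CuH:4]<-1<-2(<-[CH:1](C[S@@+](CC3=CC(Nc4ccc(cc34)-c3ccccc3OC)(C)C)[O-])=[CH2:2]1)<-[P](CC[P]2(C(C)C)C(C)C)(C(C)C)C(C)C>>[Cu:4]<-1([CH2:2][CH2:1]C[S@@+](CC2c3c(ccc(-c4c(OC)cccc4)c3)NC(C=2)(C)C)[O-])<-[P](C(C)C)(C(C)C)CC[P]1(C(C)C)C(C)C`. I start at the metal. Cu4 holds H4 directly, and it holds the alkene C1-C2 side-on. The ligands of Cu4 at the start include bis(diisopropylphosphino)ethane. Each phosphorus atom of that ligand carries two isopropyl groups and bonds to Cu4. With the two-carbon bridge, the metal and both phosphorus atoms make a five-membered ring. Now the alkene. C2 is a terminal methylene carbon. C1 carries a methylene group that leads to a sulfoxide. The other side of the sulfur ends in a ring system with a nitrogen atom, two methyl groups and a methoxyphenyl group. Which atoms move? By the drawing, C1-H4 forms, and Cu4-H4 and Cu4-C1 break. After the step, Cu4 holds C2, and C1 carries the former H4. The step is an insertion of an alkene into a copper-hydrogen bond that leaves copper on the end carbon. Which way round does the addition run? The drawing set the direction of addition, the calculation did not choose it, and the direction that puts Cu4 on C1 is not covered here. What about the other groups of the molecule? Whether the hydride would take another group of the molecule first was not examined. Now I want shapes and energies. Behind both energies and geometries stands a neural network potential, OrbMol v2; the potential was trained to reproduce ωB97M-V/def2-TZVPD, and a small network, taught at that level on copper hydride insertions that leave copper on the inner carbon and on like steps at other metals, but on none that leave copper on the end carbon, corrected both geometries and energies. Which spin state applies? All three points were calculated as singlets. I take the copper-hydrogen bond first. Cu4-H4 is 1.59 Å before the step and 1.63 Å at the saddle point. Then I look at the copper-carbon bond. Before the step Cu4-C1 is 2.16 Å, at the saddle point 2.12 Å. The alkene comes next. C1-C2 goes from 1.36 Å before the step to 1.43 Å at the saddle point. Then I check the new bond. C1-H4 is 1.63 Å at the transition state. What about the shape after the step? Bond lengths at the end are left out, as too few were checked. I turn to the energies. Numbers mean gas-phase electronic energy, measured from the starting form. I read a climb of 10.2 kcal/mol to the saddle point. The barrier comes from a single starting conformer. The step ends 13.7 kcal/mol below its start, and I read 23.9 kcal/mol for the reverse step. One last point concerns the moving atom. Zero-point energy is missing from the electronic energies, while a hydrogen moves in this step.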